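`C/[C:3](C1CCCC1)=[S+:9]\[O-:7].FC(F)(F)[C:8]#[CH:6]>>C[C@:3]1(C2CCCC2)[S:9][O:7][C:8](C(F)(F)F)=[CH:6]1`

`C/[C:3](c1cccc(C(F)(F)F)c1)=[S+:9]\[O-:7].FC(F)(F)[C:8]#[CH:6]>>C[C@:3]1(c2cccc(C(F)(F)F)c2)[S:9][O:7][C:8](C(F)(F)F)=[CH:6]1`

The two reactions shown share their class: either one, taken from left to right as drawn, is a 1,3-dipolar cycloaddition of a sulfine (a thiocarbonyl oxide) to an alkyne.

Same in both, the cyclopentyl member and the 3-(trifluoromethyl)phenyl member: the left-hand side holds an alkyne with the triple bond C6-C8, a hydrogen on C6 and a trifluoromethyl group on C8. Beside it stands a sulfine. Its C3 carries a methyl group and is double-bonded to S9, and S9 carries O7, with a formal positive charge on S9 and a formal negative charge on O7. The right-hand side of each reaction is one molecule, a five-membered ring running C3, S9, O7, C8, C6 and back to C3. Two new bonds appear there: C3-C6 forms and O7-C8 forms. C3-S9 drops to a single bond, and C6-C8 drops to a double bond. The formal charges on S9 and O7 are gone.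

The changed group: C3 bears a cyclopentyl group in the cyclopentyl member and a 3-(trifluoromethyl)phenyl group in the 3-(trifluoromethyl)phenyl member. On the left-hand side that group sits directly on C3, an atom whose bonds change. On the right-hand side it sits on C3 as well, now a ring atom bonded to the group, the methyl group, S9 and C6. The trifluoromethyl group of the 3-(trifluoromethyl)phenyl group stands further off, two bonds around the phenyl ring from the carbon attached to C3.

Neither the kind of energy nor the medium changes: each number is an electronic reaction energy in the gas phase; structures are not part of the comparison: reactants and products are those optimised at B3LYP-D3(BJ)/def2-SVP for both levels; which member has the lower, that is the more negative, reaction energy is said only for differences above 1.0 kcal/mol; either member's reaction energy is a difference between the separate, relaxed molecules of the two sides: right-hand side less left-hand side.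

The cyclopentyl member has a reaction energy of -65.9 kcal/mol at B3LYP-D3(BJ)/def2-SVP, the 3-(trifluoromethyl)phenyl member one of -61.1 kcal/mol: the cyclopentyl member is lower in reaction energy by 4.8 kcal/mol.

At B3LYP-D3(BJ)/def2-TZVP, -47.0 kcal/mol is computed as the reaction energy of the cyclopentyl member, -43.4 kcal/mol as that of the 3-(trifluoromethyl)phenyl member; the two differ by 3.6 kcal/mol, with the cyclopentyl member the lower.

The difference, the 3-(trifluoromethyl)phenyl member's reaction energy less the cyclopentyl member's, is what a formal exchange would cost or give: the 3-(trifluoromethyl)phenyl member's reaction forwards together with the cyclopentyl member's backwards.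

As the level changes, the cyclopentyl member's reaction energy shifts by +18.9 kcal/mol, the 3-(trifluoromethyl)phenyl member's by +17.7 kcal/mol; the difference between the two changes by 1.2 kcal/mol, from +4.8 kcal/mol to +3.6 kcal/mol.

Within the class (566 counted pairs from 461 reactions), the median shift of a reaction energy is 18.9 kcal/mol in size, the median change of a difference 0.6 kcal/mol; eight in ten differences change by 1.3 kcal/mol or less; 435 pairs can be ranked at B3LYP-D3(BJ)/def2-SVP, and at B3LYP-D3(BJ)/def2-TZVP the ranking is unchanged in 389, reversed in none and lost, as too close, in 46; that count includes this pair.

On a further pair from this class, no correction is applied: the difference at B3LYP-D3(BJ)/def2-SVP is taken over at B3LYP-D3(BJ)/def2-TZVP, and eight times out of ten that misses by 1.3 kcal/mol or less; the lower member stays the lower in 389 of 435 pairs that can be ranked; one reaction energy alone shifts by 18.9 kcal/mol in the median, at least double the 0.6 kcal/mol of a difference; the accuracy of either level is not what these counts test.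

This pair: a change of 1.2 kcal/mol in the difference, within the 1.3 kcal/mol that covers eight pairs in ten; at B3LYP-D3(BJ)/def2-SVP as at B3LYP-D3(BJ)/def2-TZVP, the lower reaction energy belongs to the cyclopentyl member.

How often such an estimate holds was counted on some computed cases of the class; for further cases it may hold less often.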